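On the board we have `C[c:12]1[c:1](C)[c:5](C)[nH][c:8]1N>>C[C:12]1=[C:1](C)[C:5]2(C)N[C:8]12N`, which we call the first reaction, and next to it `Cc1o[n:4][n:7][cH:11]1>>CC1=[C+:11][NH:7][N-:4]O1`, the second reaction. Do their two barriers keep their order and their distance from each other on the way from electronic energy to free energy?

Let us leave that open, read the drawings, and start with the first reaction. The starting molecule is `C[c:12]1[c:1](C)[c:5](C)[nH][c:8]1N`. We see one ring of five atoms, four carbons and one nitrogen, and the ring nitrogen carries a hydrogen. Every ring carbon is substituted. C12, C1 and C5 bear a methyl group each, and C8 bears an amino group. C8 and C5 are the two carbons joined to the ring nitrogen. C12 is joined to C8, C1 is joined to C5, and C12 and C1 are joined to each other. What changes? C8-C5 forms, a bond across the ring between the two carbon neighbours of the nitrogen. No bond breaks here. C8-C12 drops to a single bond, C5-C1 drops to a single bond, and C12-C1 rises to a double bond. The product is `C[C:12]1=[C:1](C)[C:5]2(C)N[C:8]12N`. The new bond divides the old ring into two rings that share an edge. One has three atoms, the nitrogen and its two carbon neighbours. The other has four carbons and holds the double bond. The methyl groups, the amino group and the hydrogen on the nitrogen stay on the atoms that bore them at the start. Every hydrogen keeps its place.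

Now we turn to the second reaction. Its starting molecule is `Cc1o[n:4][n:7][cH:11]1`. Again we see one ring of five atoms, this time with one oxygen, two nitrogens and two carbons. The oxygen is joined to N4, N4 to N7, and N7 to C11. C11 carries H11, the one hydrogen on the ring. The remaining ring carbon, between C11 and the oxygen, bears a methyl group. Here C11-H11 breaks and N7-H11 forms: the hydrogen moves from the carbon to the neighbouring nitrogen. N7-N4 drops to a single bond. The product is `CC1=[C+:11][NH:7][N-:4]O1`. The ring is still there, with the same five atoms. What is new is a hydrogen on N7, a formal positive charge on C11, which now carries no substituent, and a formal negative charge on N4. The link between C11 and the methyl-bearing carbon is drawn as a double bond.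

Where are the two alike, read off the drawings? Both begin with a ring of five atoms that holds nitrogen and bears methyl, and in both the atoms at the end are the atoms at the start, rearranged inside one molecule. Where do they part? The first reaction builds a carbon-carbon bond and ends with two fused rings and no formal charge. The second reaction keeps its one ring, moves one hydrogen to the next atom and ends with two formal charges. The ring atoms differ, the substituents differ, and the count of methyl groups differs. Among these differences we pick out one for our bookkeeping: one or more of the bonds that form or break in the second reaction end at a hydrogen atom, in the first reaction none does; both start from one molecule and end as one.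

Before any energy goes on the board, we write down the conventions. The level is ωB97M-V/def2-TZVP on geometries from B3LYP-D3(BJ)/def2-SVP in the gas phase throughout; each barrier is counted from the minimum at the reactant end of the path. Zero-point and thermal terms come from the frequencies at B3LYP-D3(BJ)/def2-SVP, at 298.15 K. Next come the barriers. From electronic energy to free energy, the first reaction's barrier in kcal/mol reads 92.3, 89.7 (zero-point energy added), 89.3 (enthalpy), 90.5 (free energy, harmonic, 1 atm), 90.4 (free energy, low modes after Grimme, 1 M). The barrier of the second reaction, kind by kind, in kcal/mol: 94.3 (electronic energy), 90.2 (with zero-point energy), 90.3 (enthalpy), 90.1 (free energy, harmonic, 1 atm), 90.1 (free energy, low modes after Grimme, 1 M).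

What does the step that adds zero-point energy do in each line? In the calculation, zero-point energy shifts the second reaction's barrier by -4.1 kcal/mol and the first reaction's by -2.6 kcal/mol; 1.5 kcal/mol lies between the two steps, and the lower one is the second reaction's. And the step from enthalpy to free energy? Here from enthalpy to free energy (harmonic, 1 atm) the first reaction's barrier shifts by +1.2 kcal/mol and the second reaction's by -0.2 kcal/mol; 1.4 kcal/mol lies between the two steps, and the higher one is the first reaction's. How do the two zero-point steps stand among other computed reactions of their kinds? For comparison, among the 4,051 computed reactions from one molecule with no hydrogen among the atoms whose bonds form or break the zero-point step has a median of -1.8 kcal/mol and its first and last tenth at -3.3 kcal/mol and -0.8 kcal/mol: the first reaction's, -2.6 kcal/mol, lies between these two tenths. The second reaction's zero-point step, -4.1 kcal/mol, lies between the first and the last tenth of the 2,900 computed reactions from one molecule with a hydrogen among the atoms whose bonds form or break: median -3.7 kcal/mol, first and last tenth -5.5 kcal/mol and -2.6 kcal/mol. The final entry of each line also moves to another standard state. Moving the standard state from 1 atm to 1 M leaves both free-energy barriers as they are: in each reaction one species goes in and one saddle point comes out. That brings us back to the question we opened with. Computed side by side, the second reaction's barrier is the higher by 2.0 kcal/mol in electronic energy and the lower by 0.3 kcal/mol in free energy (low modes after Grimme, 1 M): the two have changed places. One remark on pairs like ours remains. Across the computed pairs, the zero-point step is the lower where a hydrogen is among the atoms whose bonds form or break, as in 81 of 100 pairs of this kind.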